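`CO[C:2](=[S:1])[O:5][c:6]1ccc(F)cc1`

The reacting carbon C2 carries a methoxy group, a doubly bonded sulfur S1 and a singly bonded oxygen O5, and O5 links C2 to C6, a carbon of a benzene ring with a fluorine para to C6. The two ring positions next to C6 carry hydrogen. The step as drawn is `CO[C:2](=[S:1])[O:5][c:6]1ccc(F)cc1>>CO[C:2]([S:1][c:6]1ccc(F)cc1)=[O:5]`. The step drawn here, read from left to right, is a 1,3 shift of an aryl group from oxygen to sulfur in O-aryl thiono compounds. Both O5 and S1 stand on C2, so the aryl group shifts between two atoms that share one carbon neighbour. At the ring carbon, C6-O5 breaks and C6-S1 forms; around C2, O5-C2 rises to a double bond and C2-S1 drops to a single bond. In the product, O5 is a carbonyl oxygen bonded to C2 alone, and S1 bridges C2 and the aryl ring, whose carbon C6 now bears sulfur in place of oxygen. Both molecules are neutral, with no formal charge on any atom. Gas phase, electronic energies, barriers from the reactant at its lowest located minimum; the geometries come from B3LYP-D3(BJ)/def2-SVP. This step's barrier is 49.3 kcal/mol at M06-2X/def2-TZVP and 46.8 kcal/mol at ωB97M-V/def2-TZVP: it moves by -2.5 kcal/mol. The median move among 253 steps of its class computed alike is -2.6 kcal/mol; eight of ten are found in the span from -2.8 kcal/mol to -2.4 kcal/mol: this step lies inside that span. For a next step computed alike, put the ωB97M-V/def2-TZVP barrier at the M06-2X/def2-TZVP barrier plus the class's median, allowance 0.2 kcal/mol: eight of ten or more of the counted steps lay inside. If nothing is added, this step's barrier at M06-2X/def2-TZVP is 2.5 kcal/mol off the one at ωB97M-V/def2-TZVP; counting the median in, the sum is 46.7 kcal/mol, the distance 0.1 kcal/mol: within the allowance. The 253 steps counted do not include this step.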